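A: Every bond stays in place across this step, and the start and the end share one drawing: `[c:1]1([cH:9]cc(c[c:3]1[C:2]1CCNCC=1)C(F)(F)F)-[c:8]1[cH:5]ccc2[c:4]1[cH:7]cc(c2)S(=O)(=O)Nc1ccncn1`.

B: Which bond turns?

A: The one joining C8 of the naphthalene to C1 of the benzene ring. The motion is the passage of two joined aromatic rings through a common plane. Now the neighbours: around C8-C1, C4 belongs to a fused ring, C5 bears a hydrogen, C3 bears an alkene or imine carbon and C9 bears a hydrogen. The energies and structures were obtained with OrbMol v2, which is a neural network potential.

B: Which route was followed?

A: Going through the plane brings C4 past C9 and C5 past C3. The passage with C4 facing C3 was not computed.

B: The forecaster read this as a hindered biaryl, with H7, the peri hydrogen beside C4, acting like a small ortho substituent and the alkenyl ring on C3 as the heavy partner. In the flat form the forecaster saw two clashes at once, H7 against H9 and the alkenyl ring against H5, and judged this the less congested passage, as the large group avoided the peri hydrogen. The forecaster pictured the alkenyl ring turning almost perpendicular to its benzene ring to present its thin face to H5, while the central bond bent in plane and C8-C1 stretched a little. That relief, in the forecaster's view, kept the barrier beneath what rigid contact implied, and lost conjugation counted for little, the start being twisted already. The estimate began from plain phenylnaphthalene and added a charge for an ortho alkenyl group passing a hydrogen. At the minimum the forecaster placed the rings well twisted yet short of orthogonal, a tilt allowing weak contact between the alkenyl group and the naphthalene face.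

A: The potential approximates ωB97M-V/def2-TZVPD.

B: How does the twist run?

A: The twist of one ring against the other moves from about 60° through 9° in the transition structure to about 65°. For the twist at the start the forecast was 76°, about 16° too wide.

B: Where do the contacts lie?

A: On the edge where C4 faces C9, the closest contact at the saddle point is H7···H9 at 1.68 Å. Where C5 passes C3, the nearest approach is H5···C2 at 2.12 Å. At the saddle point C8-C1 stands at 1.51 Å; it is 1.49 Å at the start and 1.49 Å at the end. At the transition state the angle C8-C1-C3 comes to 123°; it is 121° at the start and 121° at the end.

B: And the energy?

A: Gas-phase electronic energy is meant, counted from the starting minimum. The step costs a barrier of 24.3 kcal/mol. A single initial conformer stands behind the barrier. The end form faces a barrier of 21.0 kcal/mol for the way back. Counted from the start, the final form is 3.3 kcal/mol higher. For the barrier the guess was 20.0 kcal/mol, 4.3 kcal/mol too low.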